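`FC(F)(F)c1cccc(-[c:10]2[n:6][n:5][cH:4][n:2][n:8]2)c1.CO[C:7]#[CH:1]>>CO[C:7]1=[CH:1][C@:10]2(c3cccc(C(F)(F)F)c3)[N:6]=[N:5][C@H:4]1[N:2]=[N:8]2`

`FC(F)(F)c1cccc(-[c:10]2[n:6][n:5][cH:4][n:2][n:8]2)c1.C[C:7]#[CH:1]>>C[C:7]1=[CH:1][C@:10]2(c3cccc(C(F)(F)F)c3)[N:6]=[N:5][C@H:4]1[N:2]=[N:8]2`

As drawn, from left to right, either reaction is a Diels-Alder reaction of an azine with an alkyne.

Same in the methoxy member and the methyl member: the azine, a six-membered ring of four nitrogens and two carbons. Going round it from the carbon that carries the aryl group: C10, N6, N5, C4, N2, N8. C10 bears a phenyl ring with a trifluoromethyl group meta to the azine; C4 bears a hydrogen. The partner each time is a terminal alkyne, C1 triple-bonded to C7, with the hydrogen on C1. Two bonds form: C10-C1 and C4-C7. So the alkyne spans the azine across its two ring carbons, which stand para to each other. No bond breaks outright as drawn; the other changes are changes of order. C1-C7 drops to a double bond. C10-N6, C10-N8, N5-C4 and N2-C4 each drop to a single bond. N6-N5 and N8-N2 each rise to a double bond. One group differs, and it sits on C7: a methoxy group, joined through its oxygen, in the methoxy member, and a methyl group in the methyl member. C7 gains a bond, so the group stands directly on a reacting atom. Each product is bicyclic, with C10 and C4 as the bridgeheads, linked by three two-atom bridges: N6-N5, N8-N2 and C1-C7, each drawn as a double bond.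

All barriers here are electronic energies in the gas phase; no lower barrier is named where the two lie within 1.0 kcal/mol; one set of geometries, from B3LYP-D3(BJ)/def2-SVP, serves both levels; the two barriers have the same kind of zero: the separated molecules.

At B3LYP-D3(BJ)/def2-SVP the barrier is 12.7 kcal/mol for the methoxy member and 14.3 kcal/mol for the methyl member, a gap of 1.6 kcal/mol with the methoxy member as the lower.

The methoxy member comes to a barrier of 15.2 kcal/mol at B3LYP-D3(BJ)/def2-TZVP, the methyl member to one of 16.5 kcal/mol; the gap is 1.3 kcal/mol, and the lower barrier is the methoxy member's.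

Set against B3LYP-D3(BJ)/def2-SVP, B3LYP-D3(BJ)/def2-TZVP moves the methoxy member's barrier by +2.5 kcal/mol and the methyl member's by +2.2 kcal/mol; taken as the methyl member's barrier less the methoxy member's, the gap is +1.6 kcal/mol at B3LYP-D3(BJ)/def2-SVP and +1.3 kcal/mol at B3LYP-D3(BJ)/def2-TZVP, a move of 0.3 kcal/mol.

Taking the counted pairs of the class together, 100 pairs of 84 reactions, by size, the median move is 2.8 kcal/mol for a barrier and 0.3 kcal/mol for a gap, and eight gaps of ten move by 0.8 kcal/mol or less; taken over the 46 pairs whose gap is called at B3LYP-D3(BJ)/def2-SVP: the same order at B3LYP-D3(BJ)/def2-TZVP in 37, the other order in none, too close to call in 9; the class's count takes in this pair too.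

For a further pair of this class, the gap at B3LYP-D3(BJ)/def2-SVP stands for the gap at B3LYP-D3(BJ)/def2-TZVP, give or take 0.8 kcal/mol in eight cases of ten; a barrier by itself moves by 2.8 kcal/mol in the median, at least twice as far as a gap (0.3 kcal/mol); these numbers leave aside how near either level comes to the truth.

For this pair the gap's move is 0.3 kcal/mol: within the 0.8 kcal/mol that covers eight cases of ten; and the order stands: the lower barrier is the methoxy member's at B3LYP-D3(BJ)/def2-SVP and at B3LYP-D3(BJ)/def2-TZVP.

How often such an estimate holds was counted on some computed cases of the class; for further cases it may hold less often.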